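`Clc1ccccc1[C:8]1=[CH:7][CH:9]=[CH:6][CH2:5][S:4]1>>Clc1ccccc1[C:8](/[CH:7]=[CH:9]\[CH:6]=[CH2:5])=[S:4]`

`COC(=O)[C:8]1=[CH:7][CH:9]=[CH:6][CH2:5][S:4]1>>COC(=O)[C:8](/[CH:7]=[CH:9]\[CH:6]=[CH2:5])=[S:4]`

The pair shown is made of two reactions of a single class: from left to right as drawn, a six-electron ring opening of a 2H-thiopyran, in which the bond from sulfur to the saturated ring carbon breaks, to an open-chain thiocarbonyl compound with a cis middle double bond each time.

The single change between the two structures is the group on C8: a 2-chlorophenyl ring in the 2-chlorophenyl member, a methoxycarbonyl group in the methoxycarbonyl member. On the left-hand side of each reaction stands a six-membered ring of one sulfur and five carbon atoms. Its atoms run S4, C5, C6, C9, C7, C8 and back to S4, with double bonds at C7-C8 and C6-C9 and with C5 as the saturated methylene carbon. The right-hand side of each reaction is an open chain, with a thiocarbonyl group at one end and a terminal methylene at the other. The two members differ between their sides in the same bonds. S4-C5 breaks, and the ring is gone. S4-C8, C5-C6 and C9-C7 each rise to a double bond, while C7-C8 and C6-C9 each drop to a single bond. On both sides the changed group stands directly on C8, an atom whose bonds change: in the ring C8 is bonded to S4 and C7, and in the chain it is the thiocarbonyl carbon. The 2-chlorophenyl ring is bonded to C8 through the carbon adjacent to the chlorine-bearing one, the methoxycarbonyl group through its carbonyl carbon.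

Two reaction energies within 1.0 kcal/mol of each other are too close to call; otherwise the more negative one is named as the lower; what is compared throughout is the electronic reaction energy at B3LYP-D3(BJ)/def2-SVP; either member's reaction energy is a difference between the reactant and the product, each at its lowest located minimum: right-hand side less left-hand side; in the solvent model no structure is relaxed again: reactants and products stand as optimised in the gas phase.

For the reaction energy in the gas phase the calculation returns 14.6 kcal/mol for the 2-chlorophenyl member and 19.2 kcal/mol for the methoxycarbonyl member, so that the 2-chlorophenyl member lies 4.6 kcal/mol lower.

In a conductor-like polarizable continuum model of acetonitrile, 13.5 kcal/mol is computed as the reaction energy of the 2-chlorophenyl member, 19.3 kcal/mol as that of the methoxycarbonyl member: a difference of 5.8 kcal/mol, and the 2-chlorophenyl member lies lower.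

Subtracting the 2-chlorophenyl member's reaction energy from the methoxycarbonyl member's gives the energy of a formal exchange: the methoxycarbonyl member's reaction forwards, the 2-chlorophenyl member's backwards.

As the medium changes, the 2-chlorophenyl member's reaction energy shifts by -1.1 kcal/mol, the methoxycarbonyl member's by +0.1 kcal/mol; the difference reads +4.6 kcal/mol in the gas phase and +5.8 kcal/mol in the conductor-like model of acetonitrile and so changes by 1.2 kcal/mol.

From 205 reactions of this class 222 pairs were formed and counted: the median shift of a reaction energy is 1.5 kcal/mol in size, the median change of a difference 0.6 kcal/mol; eight in ten differences change by 1.3 kcal/mol or less; 181 pairs can be ranked in the gas phase, and in the conductor-like model of acetonitrile the ranking is unchanged in 173, reversed in none and lost, as too close, in 8; this pair was itself counted.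

For a pair of the class that was not counted, take the difference in the conductor-like model of acetonitrile to be its value in the gas phase: within 1.3 kcal/mol of that value eight times out of ten; of the 181 ranked pairs the ranking survives in 173; one reaction energy alone shifts by 1.5 kcal/mol in the median, at least double the 0.6 kcal/mol of a difference; the accuracy of the continuum model is not what these counts test.

The rule, applied to this pair, misses by 1.2 kcal/mol, within the 1.3 kcal/mol allowed; the 2-chlorophenyl member stays the lower member, in the gas phase and in the conductor-like model of acetonitrile.

How often such an estimate holds was counted on some computed cases of the class; for further cases it may hold less often.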